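`c1ccc([C@H:1]([CH:5]=[CH2:7])[O:8][C:9]#[N:4])cc1`

Two bonds carry the skeletal change in this rearrangement: N4-C7 forms and O8-C1 breaks. In the reactant `c1ccc([C@H:1]([CH:5]=[CH2:7])[O:8][C:9]#[N:4])cc1` the oxygen O8 of the cyanate group is attached to C1, the carbon that also bears the phenyl ring and the vinyl group made of C5 and C7. In the product `c1ccc(/[CH:1]=[CH:5]\[CH2:7][N:4]=[C:9]=[O:8])cc1` the nitrogen N4 is attached to the former vinyl terminus C7. The remaining four bonds of the reacting set adjust as drawn. C1-C5 rises to a double bond, and C5-C7 drops to a single bond. Within the cyanate unit, C9-O8 rises to a double bond, while the triple bond N4-C9 is drawn as a double bond in the isocyanate. At the transition state the reacting atoms form a ring of six atoms, namely C1, C5, C7, N4, C9 and O8.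

The structures leave the energetic questions open. How high is the saddle point, and from which minimum is that height counted? What does a change of level on fixed geometries do to the number? What does a continuum solvent do?

A convention is needed at this point: the level is ωB97M-V/def2-TZVP//B3LYP-D3(BJ)/def2-SVP in the gas phase and the energies are given in electronic energy, unless something else is named; a barrier is counted from the reactant at its lowest located minimum. Under this convention the calculation gives an 18.1 kcal/mol barrier in electronic energy above the reactant at its lowest located minimum at ωB97M-V/def2-TZVP//B3LYP-D3(BJ)/def2-SVP in the gas phase.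

The starting point of the count is the next variable. Following the path back from the saddle point leads to a reactant minimum of its own, and counting from there yields a 16.3 kcal/mol barrier in electronic energy above the minimum at the reactant end of the path at ωB97M-V/def2-TZVP//B3LYP-D3(BJ)/def2-SVP in the gas phase.

The level of theory comes next. Side by side, on the geometries optimised at B3LYP-D3(BJ)/def2-SVP, the saddle point's and those of the minima on both sides, the barrier in electronic energy above the reactant at its lowest located minimum in the gas phase comes to 11.9 kcal/mol at B3LYP-D3(BJ)/def2-SVP, 10.4 kcal/mol at B3LYP-D3(BJ)/6-31G(d), 19.8 kcal/mol at M06-2X/def2-TZVP, 15.6 kcal/mol at PBE0-D3(BJ)/def2-SVP and 18.1 kcal/mol at ωB97M-V/def2-TZVP. The shifts are referred to the level of the geometries. Set against B3LYP-D3(BJ)/def2-SVP, B3LYP-D3(BJ)/6-31G(d)//B3LYP-D3(BJ)/def2-SVP lowers the barrier, counted from the reactant at its lowest located minimum, by 1.5 kcal/mol, both in electronic energy in the gas phase. Set against B3LYP-D3(BJ)/def2-SVP, PBE0-D3(BJ)/def2-SVP//B3LYP-D3(BJ)/def2-SVP raises the barrier, counted from the reactant at its lowest located minimum, by 3.6 kcal/mol, both in electronic energy in the gas phase. Set against B3LYP-D3(BJ)/def2-SVP, M06-2X/def2-TZVP//B3LYP-D3(BJ)/def2-SVP raises the barrier, counted from the reactant at its lowest located minimum, by 7.9 kcal/mol, both in electronic energy in the gas phase.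

The medium is treated by two continuum models for each of two solvents. For toluene, going from the gas phase to a conductor-like polarizable continuum model of toluene at B3LYP-D3(BJ)/def2-SVP, in electronic energy, moves the barrier, counted from the reactant at its lowest located minimum, by 0.9 kcal/mol, which counts as about the same. With the other model of the same solvent, going from the gas phase to the SMD (solvation model based on density) continuum model of toluene at B3LYP-D3(BJ)/def2-SVP, in electronic energy, lowers the barrier, counted from the reactant at its lowest located minimum, by 1.6 kcal/mol. For acetonitrile, going from the gas phase to a conductor-like polarizable continuum model of acetonitrile at B3LYP-D3(BJ)/def2-SVP, in electronic energy, lowers the barrier, counted from the reactant at its lowest located minimum, by 1.9 kcal/mol. Finally, going from the gas phase to the SMD (solvation model based on density) continuum model of acetonitrile at B3LYP-D3(BJ)/def2-SVP, in electronic energy, lowers the barrier, counted from the reactant at its lowest located minimum, by 2.5 kcal/mol.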